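Start with the drawing: `O=[N+]([O-])/[CH:8]=[CH:4]/[CH:5]=[CH2:6].c1cc(C[CH:1]=[O:2])ccn1>>O=[N+]([O-])[C@@H:8]1[CH:4]=[CH:5][CH2:6][C@H:1](Cc2ccncc2)[O:2]1`. The nitro group sits directly on C8, which opens the chain of C8, C4, C5 and C6. The other end of that chain, C6, is a methylene end. C1 is an aldehyde carbon, doubly bonded to O2 and carrying a methylene group that leads to a pyridine ring, joined at the ring carbon opposite the ring nitrogen. Two bonds form, C6-C1 and C8-O2. C1-O2 drops to a single bond, C4-C8 and C6-C5 each drop to a single bond, and C5-C4 rises to a double bond. The product is a six-membered ring of O2, C8, C4, C5, C6 and C1, with the nitro group on C8.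

As drawn, from left to right, this step is a hetero-Diels-Alder reaction of a diene with a heterodienophile.

The calculated transition state is endo, its reacting atoms forming a ring of six. One saddle point, several honest numbers for its barrier. How high is it, counted from where, and in which kind of energy? How far does the number move when the level changes on the same structures? And when a continuum solvent comes in? Where does the step end?

For these notes, unless something else is named, an energy here is an electronic energy at ωB97M-V/def2-TZVP on geometries from B3LYP-D3(BJ)/def2-SVP in the gas phase and a barrier is counted from the separated molecules. The step has a 25.4 kcal/mol barrier above the separated molecules, in electronic energy at ωB97M-V/def2-TZVP//B3LYP-D3(BJ)/def2-SVP in the gas phase.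

Now the level of theory. Keeping the structures of the saddle point and of the minima on both sides as B3LYP-D3(BJ)/def2-SVP gave them, the barrier in electronic energy above the separated molecules in the gas phase is 19.0 kcal/mol at B3LYP-D3(BJ)/def2-SVP, 24.2 kcal/mol at B3LYP-D3(BJ)/def2-TZVP, 21.2 kcal/mol at M06-2X/6-31G(d), 21.1 kcal/mol at PBE0-D3(BJ)/def2-TZVP and 25.4 kcal/mol at ωB97M-V/def2-TZVP.

Each of these can be set against the level that produced the structures. Start with the comparison that keeps the functional: going from B3LYP-D3(BJ)/def2-SVP to B3LYP-D3(BJ)/def2-TZVP//B3LYP-D3(BJ)/def2-SVP, in electronic energy in the gas phase, raises the barrier, counted from the separated molecules, by 5.2 kcal/mol. The two other functionals come next. Going from B3LYP-D3(BJ)/def2-SVP to M06-2X/6-31G(d)//B3LYP-D3(BJ)/def2-SVP, in electronic energy in the gas phase, raises the barrier, counted from the separated molecules, by 2.2 kcal/mol. Going from B3LYP-D3(BJ)/def2-SVP to PBE0-D3(BJ)/def2-TZVP//B3LYP-D3(BJ)/def2-SVP, in electronic energy in the gas phase, raises the barrier, counted from the separated molecules, by 2.1 kcal/mol.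

Last comes the medium, with four continuum settings, two for each of two solvents. Going from the gas phase to a conductor-like polarizable continuum model of acetonitrile at B3LYP-D3(BJ)/def2-SVP, in electronic energy, raises the barrier, counted from the separated molecules, by 3.3 kcal/mol; going from the gas phase to the SMD (solvation model based on density) continuum model of acetonitrile at B3LYP-D3(BJ)/def2-SVP, in electronic energy, raises the barrier, counted from the separated molecules, by 2.8 kcal/mol. The other solvent gets the same pair of models. Going from the gas phase to a conductor-like polarizable continuum model of toluene at B3LYP-D3(BJ)/def2-SVP, in electronic energy, raises the barrier, counted from the separated molecules, by 1.9 kcal/mol; going from the gas phase to the SMD (solvation model based on density) continuum model of toluene at B3LYP-D3(BJ)/def2-SVP, in electronic energy, raises the barrier, counted from the separated molecules, by 2.2 kcal/mol.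

Now the end of the path. The step has a -16.6 kcal/mol reaction energy between the minima at the two ends of the path, in electronic energy at B3LYP-D3(BJ)/def2-SVP in the gas phase. The same path has a -19.2 kcal/mol reaction energy between the minima at the two ends of the path, in electronic energy at ωB97M-V/def2-TZVP//B3LYP-D3(BJ)/def2-SVP in the gas phase.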